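How high is the barrier of the step `C[C@@H](C1OCCO1)[c:3]1[n:5][s:6][c:1](=O)[o:7]1>>C[C@@H](C1OCCO1)[C:3]#[N+:5][S-:6].O=[C:1]=[O:7]` at each level of theory applied to it, and what is the reaction energy at each?

C3-O7 and S6-C1 have to break, and the drawing has no new bond to make. C1-O7 rises to a double bond, and C3-N5 stands as a triple bond on the right-hand side. In the drawn product, N5 carries a formal positive charge and S6 a formal negative charge. The reactant is a five-membered heterocycle, and its side chain holds a second five-membered ring with two oxygen atoms. As drawn, from left to right, this step is a loss of carbon dioxide from a 1,3,4-oxathiazol-2-one to a nitrile sulfide.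

The saddle point and the minima on both sides were optimised at B3LYP-D3(BJ)/def2-SVP, and every other level named here is a single point on those geometries. Two questions are open: how high does the saddle point lie at the level of the geometries, and what does each other level assign to it? The level is B3LYP-D3(BJ)/def2-SVP in the gas phase, the energies are given in electronic energy and a barrier is counted from the reactant at its lowest located minimum, unless something else is named.

Start with the level of the geometries. The calculation arrives at a 32.0 kcal/mol barrier at B3LYP-D3(BJ)/def2-SVP in the gas phase, in electronic energy, above the reactant at its lowest located minimum. The two sides of the step are separated by a reaction energy of 13.5 kcal/mol at B3LYP-D3(BJ)/def2-SVP in the gas phase, in electronic energy, between the separate, relaxed molecules of the two sides.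

What does ωB97X-D/def2-SVP assign to these structures? Its single point comes to a 38.0 kcal/mol barrier at ωB97X-D/def2-SVP//B3LYP-D3(BJ)/def2-SVP in the gas phase, in electronic energy, above the reactant at its lowest located minimum. For the two sides, the calculation has a reaction energy of 16.9 kcal/mol at ωB97X-D/def2-SVP//B3LYP-D3(BJ)/def2-SVP in the gas phase, in electronic energy, between the separate, relaxed molecules of the two sides. Set against B3LYP-D3(BJ)/def2-SVP, ωB97X-D/def2-SVP//B3LYP-D3(BJ)/def2-SVP raises the barrier, counted from the reactant at its lowest located minimum, by 6.0 kcal/mol; both barriers are in electronic energy in the gas phase.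

Next the basis set alone is exchanged, which leads to ωB97X-D/6-311+G(d,p). This single point comes to a 36.2 kcal/mol barrier at ωB97X-D/6-311+G(d,p)//B3LYP-D3(BJ)/def2-SVP in the gas phase, in electronic energy, above the reactant at its lowest located minimum. Between the two sides lies a reaction energy of 13.8 kcal/mol at ωB97X-D/6-311+G(d,p)//B3LYP-D3(BJ)/def2-SVP in the gas phase, in electronic energy, between the separate, relaxed molecules of the two sides. Set against B3LYP-D3(BJ)/def2-SVP, ωB97X-D/6-311+G(d,p)//B3LYP-D3(BJ)/def2-SVP raises the barrier, counted from the reactant at its lowest located minimum, by 4.2 kcal/mol; both barriers are in electronic energy in the gas phase.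

The last two levels share one basis set and carry different functionals. What do they give for the step? Taking M06-2X/def2-TZVP first, the computed value is a 37.9 kcal/mol barrier at M06-2X/def2-TZVP//B3LYP-D3(BJ)/def2-SVP in the gas phase, in electronic energy, above the reactant at its lowest located minimum. Its two sides stand apart by a reaction energy of 15.7 kcal/mol at M06-2X/def2-TZVP//B3LYP-D3(BJ)/def2-SVP in the gas phase, in electronic energy, between the separate, relaxed molecules of the two sides. Set against B3LYP-D3(BJ)/def2-SVP, M06-2X/def2-TZVP//B3LYP-D3(BJ)/def2-SVP raises the barrier, counted from the reactant at its lowest located minimum, by 5.9 kcal/mol; both barriers are in electronic energy in the gas phase.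

That leaves PBE0-D3(BJ)/def2-TZVP. Here the saddle point stands at a 39.2 kcal/mol barrier at PBE0-D3(BJ)/def2-TZVP//B3LYP-D3(BJ)/def2-SVP in the gas phase, in electronic energy, above the reactant at its lowest located minimum. The two sides are separated by a reaction energy of 20.5 kcal/mol at PBE0-D3(BJ)/def2-TZVP//B3LYP-D3(BJ)/def2-SVP in the gas phase, in electronic energy, between the separate, relaxed molecules of the two sides. Set against B3LYP-D3(BJ)/def2-SVP, PBE0-D3(BJ)/def2-TZVP//B3LYP-D3(BJ)/def2-SVP raises the barrier, counted from the reactant at its lowest located minimum, by 7.2 kcal/mol; both barriers are in electronic energy in the gas phase.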